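Student: In `C[C:7]#[N+:2][S-:1].C[C:8](c1ncco1)=[O:5]>>C[C:7]1=[N:2][S:1][C@@:8](C)(c2ncco2)[O:5]1`, what sits at the reacting atoms, and which bonds change?

Tutor: Start with the groups, as drawn. In `C[C:7]#[N+:2][S-:1]`, a methyl group sits on C7, and a triple bond joins C7 to N2, which bears a positive formal charge. S1 stands at the end of the chain, bonded to N2, with a negative formal charge. In `C[C:8](=[O:5])c1ncco1`, C8 is the carbon of the carbonyl group, double-bonded to O5. It carries a methyl group and an oxazole ring, attached through the ring carbon that lies between the ring's nitrogen and oxygen. As drawn, from left to right, this step is a 1,3-dipolar cycloaddition of a nitrile sulfide to a carbonyl group. The product, `C[C:7]1=[N:2][S:1][C@@:8](C)(c2ncco2)[O:5]1`, is one neutral molecule with a new five-membered ring beside the oxazole ring. The members of that ring run C7, N2, S1, C8, O5. Two bonds are new: C7-O5 and S1-C8. No pair of atoms loses its bond. O5-C8 drops to a single bond, and C7-N2 is drawn double on this side. The formal charges on N2 and S1 are absent from the product. C8 now bears four different groups, S1, O5, the methyl group and the oxazole ring, and the drawing fixes its configuration.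

Reaction energies are differences between the separate, relaxed molecules of the two sides; the energies are electronic, in the gas phase; the geometries come from B3LYP-D3(BJ)/def2-SVP and stay the same at both levels. The reaction energy of this step is -22.8 kcal/mol at B3LYP/def2-SVP, -30.2 kcal/mol at B3LYP-D3(BJ)/def2-SVP: the reaction energy shifts by -7.4 kcal/mol. Among the 63 steps counted for this class, the median shift is -7.3 kcal/mol, with eight of ten between -9.4 kcal/mol and -5.6 kcal/mol; this step, one of those counted, lies inside that span. With a further step of this class in hand, the estimate of the reaction energy at B3LYP-D3(BJ)/def2-SVP is the value at B3LYP/def2-SVP less 7.3 kcal/mol, with a margin of 2.1 kcal/mol, as far as that span reaches from the median; the margin tells how well the one level can stand in for the other in this class, not how accurate either is. Applied to this step, the rule turns -22.8 kcal/mol into -30.1 kcal/mol (less 7.3 kcal/mol); the value computed at B3LYP-D3(BJ)/def2-SVP is -30.2 kcal/mol, 0.1 kcal/mol away, inside the margin. With the geometries unchanged, a better level, ωB97M-V/def2-TZVP, gives this step a reaction energy of -37.5 kcal/mol.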